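Here is the step for you to read with me: `COC(=O)c1ccc(/[N:9]=[C:4](\C)[O:7][C:6](C)=O)cc1>>COC(=O)c1ccc([N:9]([C:4](C)=[O:7])[C:6](C)=O)cc1`. As drawn, from left to right, this step is a Mumm rearrangement.

What sits on the reacting atoms in the reactant? Start at N9, and you find a benzene ring bound to it, with a methyl ester group para to N9 on that ring. N9 also has a double bond to C4, which gives it two neighbours. C4 carries a methyl group and O7. O7 links C4 to C6, and C6 is the carbonyl carbon of an acetyl group, with a methyl group of its own and a doubly bound oxygen.

And the product? N9 now has three neighbours, all through single bonds: the benzene ring, C4 and C6. C4 and C6 are each the carbonyl carbon of an acetyl group, and two acetyl groups on one nitrogen make this molecule an imide. O7 is now the doubly bound oxygen on C4. Do any atoms come or go? None do: the two structures are isomers.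

Which bonds change, then? C6 passes from O7 to N9: N9-C6 forms and O7-C6 breaks. C4-O7 rises to a double bond, and C4-N9 drops to a single bond.

Every structure stays as optimised in the gas phase; a solvent model changes the energy alone; every barrier here is an electronic energy at B3LYP-D3(BJ)/def2-SVP; barriers are heights above the reactant at its lowest located minimum. This step's barrier is 17.1 kcal/mol in a conductor-like polarizable continuum model of acetonitrile and 16.3 kcal/mol in the SMD (solvation model based on density) continuum model of acetonitrile, a shift of -0.8 kcal/mol with the change of model. With 155 steps of this class counted, the median of the shifts is -0.5 kcal/mol, and -0.8 kcal/mol to -0.3 kcal/mol is the span of eight in ten; this step, itself counted, lies at the lower edge of that span. For a further step that belongs to this class, the barrier in the SMD model of acetonitrile is estimated as the one in the conductor-like model of acetonitrile less 0.5 kcal/mol, in most cases within 0.3 kcal/mol, the span's greatest distance from the median; what the margin covers is the shift's spread among the counted steps, not a model's error; at 0.3 kcal/mol the margin is over half of the median's 0.5 kcal/mol: the rule says which way the barrier shifts rather than how far. Taking this step as the case, 17.1 kcal/mol less 0.5 kcal/mol is 16.6 kcal/mol; the calculation in the SMD model of acetonitrile gives 16.3 kcal/mol, so that 0.3 kcal/mol lies between the two, inside the margin; had nothing been taken off, 0.8 kcal/mol would lie between the two.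

How often such an estimate holds was counted on some computed cases of the class; for further cases it may hold less often.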